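What did the forecaster have to go on? It had the drawn structures, the list of bonds that change, and the level and medium of the calculation. It had no energy, no length and no bond order. The reaction is `[H]/[N:4]=[C:6](/CC)O[CH:7](C)[CH2:8][NH2:3]>>CC[C:6]1([NH2:4])O[CH:7]1C.[NH:3]=[CH2:8]`.

What can be read off the drawing alone? In the reactant `[H]/[N:4]=[C:6](/CC)O[CH:7](C)[CH2:8][NH2:3]`, N3 carries H3 and is bonded to C8, C8 is bonded to C7, C7 is joined through an oxygen atom to C6, and C6 is doubly bonded to N4. Between reactant and products N3-H3 breaks and N4-H3 forms. C7-C8 breaks and C7-C6 forms. The new bond closes a three-membered ring of C6, C7 and the oxygen atom in `CCC1(N)OC1C`, and C8 and N3 depart as `C=N`. The six reacting atoms form a ring at the saddle point.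

How high should the barrier be? The forecaster reasoned that the breaking carbon-carbon bond would have to be almost severed before C7 could come within bonding distance of C6. It expected a barrier beyond that of ordinary pericyclic hydrogen transfers. The forecaster thought that the ethyl and methyl groups would help only slightly, and that the amino group arising on C6 would do little for the barrier. Where should the saddle point lie? The forecaster judged the products to be costly in energy, and it reasoned that the transition state should therefore be late. It expected C7-C8 to be stretched a long distance there and H3 to sit close to N4.

What has to be known before any number is trusted? Whose numbers they are. The saddle point and the energies, at B3LYP-D3/TZVP, come from the RGD1 data set, which assigned the saddle point to this reaction with a trained classifier and reports no path followed from it at a DFT level; ours, on the data set's geometries, are the bond orders and charges, at B3LYP-D3(BJ)/def2-SVP. As to convention, unless something else is named, an energy here is an electronic energy at B3LYP-D3/TZVP in the gas phase, and a barrier is counted from the reactant as the data set optimised it on its own.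

How do the four distances stand? The calculation gives 1.83 Å for C7-C6 and 1.37 Å for N4-H3 and 2.36 Å for C7-C8 and 1.22 Å for N3-H3 at the transition state. H3 is thus still nearer N3 than N4, though the forecaster expected it to sit close to N4. What do those lengths mean in terms of bonding? That needs a definition: the charges are IAO charges and the bond orders are of Wiberg's kind, in the IAO basis, at B3LYP-D3(BJ)/def2-SVP on the data set's geometries. On the bond between the two carbon atoms of the chain: C7-C8 has made 67% of its change in bond order at the transition state. On the bond of the three-membered ring: C7-C6 has made 50% of its change in bond order. On the two bonds to the hydrogen: N3-H3 has made 43% of its change in bond order, and N4-H3 has made 40% of its change in bond order. The calculation adds that at the transition state, C7-C8 is further along than N4-H3. Is the change spread evenly over the four bonds? The calculation gives a synchronicity of 0.89 at the transition state, and on average the four forming and breaking bonds stand at 50% of their change in bond order at the transition state.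

How high is the climb? The calculation gives a 76.8 kcal/mol barrier in electronic energy at B3LYP-D3/TZVP in the gas phase (above the reactant as the data set optimised it on its own). What do the products cost? The calculation gives a reaction energy of 40.0 kcal/mol in electronic energy at B3LYP-D3/TZVP in the gas phase (between the molecules of the two sides, each as the data set optimised it on its own). And the way back? There the calculation gives a 36.8 kcal/mol reverse barrier in electronic energy at B3LYP-D3/TZVP in the gas phase (above the separate products, each as the data set optimised it on its own).

Now item by item. On the barrier: the blind forecast of 68.0 kcal/mol for the barrier in electronic energy at B3LYP-D3/TZVP in the gas phase (above the reactant as the data set optimised it on its own) lies 8.8 kcal/mol under the calculated value. On the place of the saddle point: the blind forecast that the transition state would be late does not hold: this is a central transition state. On the hydrogen and its new partner: the blind forecast of 1.25 Å for N4-H3 at the transition state is 0.12 Å shorter than the calculated value and counts as a hit. On the bond between the two carbon atoms of the chain: the forecast of 2.15 Å for C7-C8 is 0.21 Å shorter than the calculated value.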